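The forecaster had the drawn structures, the bonds that change, the level and the medium; it saw no number of the calculation. The step as drawn is `C[N+:7](=[CH2:2])[N-:1]C(=O)C(F)(F)F.C[C:5]#[C:8]CC#N>>C[N:7]1[CH2:2][C:8](CC#N)=[C:5](C)[N:1]1C(=O)C(F)(F)F`.

The step drawn here, read from left to right, is a 1,3-dipolar cycloaddition of an azomethine imine to an alkyne.

Partner A is `[CH2:2]=[N+:7](C)[N-:1]C(=O)C(F)(F)F`, which bears N1, C2 and N7, and partner B is `C[C:5]#[C:8]CC#N`, which bears C5 and C8.

What can be read from these drawings? N7 carries a methyl group and a positive formal charge, and it is joined to both C2 and N1. N1 carries the negative formal charge and the trifluoroacetyl group. In partner B a triple bond joins C5, which bears a methyl group, to C8, which bears a cyanomethyl group. Two bonds form, C2-C8 and N1-C5. C2-N7 drops to a single bond. The product holds a five-membered ring, with a double bond between the two former alkyne carbons.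

What should the structures lead one to expect? The forecaster reasoned that the trifluoroacetyl group would pull electron density away from N1 and leave that nitrogen a poor nucleophile. It mistakenly thought that C2 would carry the more available electron density of the two ends, though in an azomethine imine the more nucleophilic end is the terminal nitrogen, here N1. It expected C2-C8 to be clearly shorter than N1-C5 at the transition state. The forecaster argued that an unactivated internal alkyne and a deactivated dipole would push the barrier up. It expected a strongly exothermic reaction, and it concluded that the transition state would stand on the early side with both forming bonds still long.

Now the calculation. The path has a single stage. How long are the forming bonds at its saddle point? The optimised structure has C2-C8 measuring 2.25 Å at the transition state; the forecast of 2.25 Å for C2-C8 came out exactly right, which counts as a hit. At the nitrogen end of the new ring, the saddle point has N1-C5 measuring 2.37 Å. The forecast of 2.45 Å for N1-C5 came out 0.08 Å too long, which counts as a hit. For scale, the path ends with C2-C8 measuring 1.52 Å at the product end of the path and N1-C5 measuring 1.43 Å.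

How much bonding do those lengths stand for? The bond orders are of Wiberg's kind, in the IAO basis and the charges are IAO charges, at B3LYP-D3(BJ)/def2-SVP. Among the forming bonds, the bond order of C2-C8 at the transition state, 0.29, is larger than that of N1-C5, 0.20. Inside the partners, the transition state has a C2-N7 bond order of 1.45 at the transition state and a C8-C5 bond order of 2.49. Counted as progress, C2-C8 has covered 28% of the way to its product bond order, and N1-C5 has covered 20% of the way to its product bond order. The structure has a synchronicity of 0.82 at the transition state, and on average the two forming bonds stand at 24% of their change in bond order at the transition state. As for where the saddle point stands along the path, the blind forecast that the transition state would be early holds: the transition state is early.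

What remains is the energy of the step. Here the level is B3LYP-D3(BJ)/def2-TZVP//B3LYP-D3(BJ)/def2-SVP in the gas phase, energies are told in electronic energy and a barrier is measured from the complex of the two partners, save where something else is named. Across the whole step, the calculation has a -53.4 kcal/mol reaction energy between the minima at the two ends of the path, in electronic energy at B3LYP-D3(BJ)/def2-TZVP//B3LYP-D3(BJ)/def2-SVP in the gas phase.

What does the saddle point cost, counted partner by partner? The 21.1 kcal/mol of electronic energy to distort partner A, the 10.1 kcal/mol of electronic energy to distort partner B and the electronic interaction energy of -22.2 kcal/mol between them add up to the barrier of 9.0 kcal/mol in electronic energy above the separated molecules at B3LYP-D3(BJ)/def2-SVP in the gas phase. The other starting point gives a 10.9 kcal/mol barrier above the complex of the two partners, in electronic energy at B3LYP-D3(BJ)/def2-SVP in the gas phase. The depth of the complex is no sharp number here: in a double-zeta basis close partners borrow each other's basis functions, and that lowers both the complex and the transition state by a few kcal/mol against the separated molecules.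

Which pairing of frontier orbitals has the narrower gap? The gap from the HOMO of partner A to the LUMO of partner B at B3LYP-D3(BJ)/def2-SVP, 7.0 eV, is larger than the gap from the HOMO of partner B to the LUMO of partner A at B3LYP-D3(BJ)/def2-SVP, 5.3 eV.

How high does the barrier stand in the end? The calculation arrives at a 12.6 kcal/mol barrier above the complex of the two partners, in electronic energy at B3LYP-D3(BJ)/def2-TZVP//B3LYP-D3(BJ)/def2-SVP in the gas phase. The blind forecast of 19.0 kcal/mol for the barrier in electronic energy above the complex of the two partners at B3LYP-D3(BJ)/def2-TZVP//B3LYP-D3(BJ)/def2-SVP in the gas phase came out 6.4 kcal/mol too high.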